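The 3-pyridyl member: `CC(C)(C)[C:10]1=[C:4](c2cccnc2)[C:9](=[O:5])[C:6](=[O:8])[O:1]1>>CC(C)(C)[C:10]([C:4](c1cccnc1)=[C:9]=[O:5])=[O:1].[C-:6]#[O+:8]`. The 2-furyl member: `CC(C)(C)[C:10]1=[C:4](c2ccco2)[C:9](=[O:5])[C:6](=[O:8])[O:1]1>>CC(C)(C)[C:10]([C:4](c1ccco1)=[C:9]=[O:5])=[O:1].[C-:6]#[O+:8]`.

Taken from left to right as drawn, the one reaction is a loss of carbon monoxide from a furan-2,3-dione to an alpha-oxoketene and so is the other.

Same in both members: the labelled atoms and every bond that changes, and one account covers the pair. The left-hand side is a single molecule built on a five-membered ring. Going round that ring: O1, C6, C9, C4, C10, and back to O1. C6 carries O8 and C9 carries O5, each as a carbonyl oxygen, and C10 carries a tert-butyl group. The right-hand side is two molecules: an open-chain alpha-oxoketene and carbon monoxide, which is made up of C6 and O8. Two bonds break, O1-C6 and C6-C9, and with them the ring is gone. No atom pair that is unbonded on the left is bonded on the right. O1-C10 rises to a double bond, the ketone carbonyl of the product. C9-C4 rises to a double bond, the ketene's carbon-carbon bond. C4-C10 drops to a single bond. C6-O8 is drawn as a triple bond on the right. The changed group is a 3-pyridyl ring in the 3-pyridyl member and a 2-furyl ring in the 2-furyl member. On both sides it sits directly on C4, an atom whose bonds change: on the left C4 is the ring carbon between C10 and C9, on the right the ketene carbon bonded to C9 and to C10.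

Only the kind of energy changes; level and medium stay B3LYP-D3(BJ)/def2-SVP and the gas phase; both reaction energies are defined alike: the difference between the separate, relaxed molecules of the two sides, with the left-hand side subtracted; structures are not part of the comparison: reactants and products are those of B3LYP-D3(BJ)/def2-SVP, and so are the harmonic frequencies; two reaction energies within 1.0 kcal/mol of each other are too close to call; otherwise the more negative one is named as the lower; free energy is meant at 298.15 K, with each molecule as an ideal gas at 1 atm; both reactions split one molecule into two; the entropy gained with the new free motion enters only the free energy, with a minus sign.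

In electronic energy the reaction energy of the 3-pyridyl member is 22.4 kcal/mol and that of the 2-furyl member 24.6 kcal/mol, so that the 3-pyridyl member lies 2.2 kcal/mol lower.

The 3-pyridyl member's reaction energy in free energy amounts to 7.3 kcal/mol, the 2-furyl member's to 8.7 kcal/mol: the 3-pyridyl member is lower in reaction energy by 1.4 kcal/mol.

Subtracting the 3-pyridyl member's reaction energy from the 2-furyl member's gives the energy of a formal exchange: the 2-furyl member's reaction forwards, the 3-pyridyl member's backwards.

The step from electronic energy to free energy changes the reaction energy of the 3-pyridyl member by -15.1 kcal/mol and that of the 2-furyl member by -15.9 kcal/mol: the difference goes from +2.2 kcal/mol to +1.4 kcal/mol, a change of 0.8 kcal/mol.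

In this class, where 341 pairs of 235 reactions are counted, the median sizes are 15.7 kcal/mol for the shift of a reaction energy and 0.3 kcal/mol for the change of a difference; in eight pairs out of ten the change stays at 0.6 kcal/mol or less; for the 196 pairs that can be ranked in electronic energy, the ranking in free energy is the same in 188, reversed in none and too close to call in 8; that count includes this pair.

For one more pair from the class, the difference in free energy can be put equal to the one in electronic energy, a rule that is off by 0.6 kcal/mol or less eight times out of ten; the lower member stays the lower in 188 of 196 pairs that can be ranked; the 0.3 kcal/mol of a difference compares with 15.7 kcal/mol for a reaction energy on its own: at least double; agreement between the two settings is counted; the accuracy of the harmonic treatment is a separate matter.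

The rule, applied to this pair, misses by 0.8 kcal/mol, outside the 0.6 kcal/mol allowed; in electronic energy as in free energy, the lower reaction energy belongs to the 3-pyridyl member.

How often such an estimate holds was counted on some computed cases of the class; for further cases it may hold less often.

On the same geometries the more reliable ωB97M-V/def2-TZVP gives electronic reaction energies of +16.2 kcal/mol for the 3-pyridyl member and +16.0 kcal/mol for the 2-furyl member. By those values the two reaction energies are too close to rank. In free energy, by the same corrections as above, they become +1.1 kcal/mol for the 3-pyridyl member and +0.1 kcal/mol for the 2-furyl member, so there the two reaction energies are too close to rank.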